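`c1coc(-c2cc[c:2]([N:7]=[N+:4]=[N-:6])[n:3]c2)n1>>c1coc(-c2cc[c:2]3[n:7][n:4][n:6][n:3]3c2)n1`

`Cc1cc[c:2]([N:7]=[N+:4]=[N-:6])[n:3]c1>>Cc1cc[c:2]2[n:7][n:4][n:6][n:3]2c1`

The two reactions shown share their class: either one, taken from left to right as drawn, is an azide-tetrazole ring closure.

One new bond separates the right-hand side from the left-hand side in both the oxazol-2-yl member and the methyl member: N3-N6 forms, joining the pyridine ring nitrogen N3 to the end nitrogen N6 of the azide chain. No drawn bond is broken. On the left-hand side of each member stands a pyridine ring with the open chain N7, N4, N6 attached through N7 to C2, the ring carbon bonded to N3. On the right-hand side of each member that chain has become part of a five-membered ring of C2, N7, N4, N6 and N3, which holds four nitrogen atoms and shares C2 and N3 with the six-membered ring. C2-N7 gains double-bond character. The formal charges drawn on N4 and N6 on the left-hand side are gone on the right-hand side. The one group that is changed is the ring substituent: oxazol-2-yl in the oxazol-2-yl member, methyl in the methyl member. On both sides of each reaction it stands on the same ring carbon, with one ring carbon between it and N3 and two between it and C2, and so it sits further off from the atoms whose bonds change.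

The structures of reactants and products were optimised once, at B3LYP-D3(BJ)/def2-SVP, and both levels use them; both reaction energies are defined alike: the difference between the reactant and the product, each at its lowest located minimum, with the left-hand side subtracted; which member has the lower, that is the more negative, reaction energy is said only for differences above 1.0 kcal/mol; gas phase and electronic energy are common to the four reaction energies. The oxazol-2-yl member's reaction energy at B3LYP-D3(BJ)/def2-SVP amounts to 2.1 kcal/mol, the methyl member's to 0.7 kcal/mol; the difference comes to 1.4 kcal/mol, and the lower value belongs to the methyl member. At B3LYP-D3(BJ)/def2-TZVP the oxazol-2-yl member shows a reaction energy of 2.2 kcal/mol, the methyl member one of 0.7 kcal/mol; the difference comes to 1.5 kcal/mol, and the lower value belongs to the methyl member. On paper, the methyl member's reaction forwards and the oxazol-2-yl member's backwards add up to an exchange, whose energy is the methyl member's reaction energy less the oxazol-2-yl member's. As the level changes, the oxazol-2-yl member's reaction energy shifts by +0.1 kcal/mol, the methyl member's by 0.0 kcal/mol: the difference goes from -1.4 kcal/mol to -1.5 kcal/mol, a change of 0.1 kcal/mol. In this class, where 447 pairs of 391 reactions are counted, the median sizes are 0.1 kcal/mol for the shift of a reaction energy and 0.1 kcal/mol for the change of a difference; in eight pairs out of ten the change stays at 0.3 kcal/mol or less; ranking is possible at B3LYP-D3(BJ)/def2-SVP for 162 pairs: at B3LYP-D3(BJ)/def2-TZVP the ranking comes out the same in 153, opposite in none, too close to call in 9; this pair was itself counted for the class. In the case of one more pair from this class, the difference at B3LYP-D3(BJ)/def2-TZVP can be put equal to the one at B3LYP-D3(BJ)/def2-SVP, a rule that is off by 0.3 kcal/mol or less eight times out of ten; in 153 of the 162 ranked pairs the lower member stays the same; for a single reaction energy the median shift, 0.1 kcal/mol, is not above the 0.1 kcal/mol by which a difference changes; whether either level is right in itself, these counts do not say. This pair: a change of 0.1 kcal/mol in the difference, within the 0.3 kcal/mol that covers eight pairs in ten; at B3LYP-D3(BJ)/def2-SVP as at B3LYP-D3(BJ)/def2-TZVP, the lower reaction energy belongs to the methyl member.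

How often such an estimate holds was counted on some computed cases of the class; for further cases it may hold less often.

For steps of this kind the more reliable ωB97M-V/def2-TZVP puts the reaction energy about 6 kcal/mol lower than B3LYP-D3(BJ)/def2-TZVP does, which would make it about -5 kcal/mol for the methyl member and about -4 kcal/mol for the oxazol-2-yl member. In electronic energy each step is therefore downhill, not uphill.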